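`COC(=O)c1ccc([C:1]2=[C:5](C#N)[C@@H:8]3O[C@H:4]2[CH:6]=[CH:3]3)cc1`

Reading this as a synthetic chemist, I look at the substituents to begin with. C1 carries a benzene ring, and that ring has a methyl ester group on the carbon opposite the link to C1. C5, the double-bond partner of C1, carries the cyano group. C8 is bonded to C5 and C4 is bonded to C1; each of these two carbons holds one hydrogen and a bond to the bridging oxygen. C6 and C3 carry hydrogen and no other substituent, and they share the second double bond of the bicycle.

The step as drawn is `COC(=O)c1ccc([C:1]2=[C:5](C#N)[C@@H:8]3O[C@H:4]2[CH:6]=[CH:3]3)cc1>>COC(=O)c1ccc(-[c:1]2[c:5](C#N)[cH:8]o[cH:4]2)cc1.[CH:3]#[CH:6]`. As drawn, from left to right, this step is a retro-Diels-Alder loss of an alkyne from a 7-oxanorbornadiene to a furan. Two bonds break, C8-C3 and C4-C6. C6 and C3 leave as acetylene, `C#C`. The five-membered ring made of C1, C5, C8, the oxygen and C4 remains as the furan `COC(=O)c1ccc(-c2cocc2C#N)cc1`, with the ester-bearing benzene ring and the cyano group still in place.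

The saddle point and the minima on both sides were optimised at B3LYP-D3(BJ)/def2-SVP, and every other level below is a single point on those structures. How high is the barrier to this loss of acetylene, and how far does the figure differ from level to level? What does the reaction energy come to at each level? The level is B3LYP-D3(BJ)/def2-SVP in the gas phase and the energies are given in electronic energy, unless something else is named; a barrier is counted from the reactant at its lowest located minimum.

What does going to each of the other levels do to the barrier? For the first of them, in electronic energy in the gas phase, the change from B3LYP-D3(BJ)/def2-SVP to B3LYP-D3(BJ)/def2-TZVP//B3LYP-D3(BJ)/def2-SVP lowers the barrier, counted from the reactant at its lowest located minimum, by 1.7 kcal/mol. Moving on to the second, in electronic energy in the gas phase, the change from B3LYP-D3(BJ)/def2-SVP to ωB97M-V/def2-TZVP//B3LYP-D3(BJ)/def2-SVP raises the barrier, counted from the reactant at its lowest located minimum, by 3.6 kcal/mol. With the third, in electronic energy in the gas phase, the change from B3LYP-D3(BJ)/def2-SVP to ωB97X-D/def2-SVP//B3LYP-D3(BJ)/def2-SVP raises the barrier, counted from the reactant at its lowest located minimum, by 6.0 kcal/mol. And for the fourth, in electronic energy in the gas phase, the change from B3LYP-D3(BJ)/def2-SVP to ωB97X-D/6-311+G(d,p)//B3LYP-D3(BJ)/def2-SVP raises the barrier, counted from the reactant at its lowest located minimum, by 5.1 kcal/mol.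

Now the barriers themselves, in that order, starting from the level of the structures. The calculation puts the step at a barrier of 39.9 kcal/mol in electronic energy above the reactant at its lowest located minimum at B3LYP-D3(BJ)/def2-SVP in the gas phase. Next comes a barrier of 38.2 kcal/mol in electronic energy above the reactant at its lowest located minimum at B3LYP-D3(BJ)/def2-TZVP//B3LYP-D3(BJ)/def2-SVP in the gas phase. The third figure is a barrier of 43.5 kcal/mol in electronic energy above the reactant at its lowest located minimum at ωB97M-V/def2-TZVP//B3LYP-D3(BJ)/def2-SVP in the gas phase. Then there is a barrier of 45.9 kcal/mol in electronic energy above the reactant at its lowest located minimum at ωB97X-D/def2-SVP//B3LYP-D3(BJ)/def2-SVP in the gas phase. The last one is a barrier of 45.0 kcal/mol in electronic energy above the reactant at its lowest located minimum at ωB97X-D/6-311+G(d,p)//B3LYP-D3(BJ)/def2-SVP in the gas phase.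

Now the far end of the step, with the furan and acetylene apart from each other. The starting figure here is a reaction energy of 19.4 kcal/mol in electronic energy between the separate, relaxed molecules of the two sides at B3LYP-D3(BJ)/def2-SVP in the gas phase. Next comes a reaction energy of 15.1 kcal/mol in electronic energy between the separate, relaxed molecules of the two sides at B3LYP-D3(BJ)/def2-TZVP//B3LYP-D3(BJ)/def2-SVP in the gas phase. The third figure is a reaction energy of 19.2 kcal/mol in electronic energy between the separate, relaxed molecules of the two sides at ωB97M-V/def2-TZVP//B3LYP-D3(BJ)/def2-SVP in the gas phase. Then there is a reaction energy of 22.6 kcal/mol in electronic energy between the separate, relaxed molecules of the two sides at ωB97X-D/def2-SVP//B3LYP-D3(BJ)/def2-SVP in the gas phase. The last one is a reaction energy of 19.9 kcal/mol in electronic energy between the separate, relaxed molecules of the two sides at ωB97X-D/6-311+G(d,p)//B3LYP-D3(BJ)/def2-SVP in the gas phase.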